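What does it take to close the ring in `c1csc([C:4]#[N+:6][O-:2])c1.C/[CH:8]=[CH:1]\Br>>C[C@H:8]1[C:4](c2cccs2)=[N:6][O:2][C@H:1]1Br`? The step drawn here, read from left to right, is a 1,3-dipolar cycloaddition of a nitrile oxide to an alkene. Partner A is `[O-:2][N+:6]#[C:4]c1cccs1`, which bears O2, C4 and N6, and partner B is `C/[CH:8]=[CH:1]\Br`, which bears C1 and C8. In partner A the chain runs from C4 through N6 to O2, with a formal positive charge on N6, a formal negative charge on O2 and a thiophene ring on C4. In partner B, C8 carries a methyl group and C1 a bromine atom. Two bonds form, C4-C8 and O2-C1, and the product holds a five-membered ring of C4, N6, O2, C1 and C8. C8-C1 drops to a single bond, while C4-N6, drawn triple in partner A, stands double in the product.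

Does the ring close in a single passage, or through an intermediate? The path runs in one stage. How far apart are the reacting ends at the saddle point? The optimised structure has C4-C8 at 2.17 Å and O2-C1 at 2.30 Å at the transition state. The finished ring has a C4-C8 distance of 1.52 Å at the product end of the path and an O2-C1 distance of 1.39 Å. How far has each bond come? In what follows, by bond order is meant the Wiberg bond order in the IAO basis, by charge the IAO charge, at B3LYP-D3(BJ)/def2-SVP. C4-C8 has made 33% of its change in bond order at the transition state, and O2-C1 has made 23% of its change in bond order. On average the two forming bonds stand at 28% of their change in bond order, and this is an early transition state. Among the bonds present from the start, the saddle point has a bond order of 1.58 for C8-C1 at the transition state and a bond order of 1.41 for O2-N6.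

Which partner gives electrons at this point? Partner B has given up 0.05 e of charge at the transition state, and partner A has taken up 0.05 e of charge at the transition state.

How high is the climb? Energies are given in electronic energy with zero-point energy at B3LYP-D3(BJ)/def2-TZVP//B3LYP-D3(BJ)/def2-SVP in the gas phase and a barrier is counted from the separated molecules, unless something else is named. The calculation gives a 14.6 kcal/mol barrier at B3LYP-D3(BJ)/def2-TZVP//B3LYP-D3(BJ)/def2-SVP in the gas phase, in electronic energy with zero-point energy, above the separated molecules. What does it cost to bend each partner into shape, and what does their contact return? In the computed breakdown, the 20.6 kcal/mol of electronic energy to distort partner A, the 6.6 kcal/mol of electronic energy to distort partner B and the electronic interaction energy of -15.5 kcal/mol between them add up to the barrier of 11.7 kcal/mol in electronic energy above the separated molecules at B3LYP-D3(BJ)/def2-SVP in the gas phase. Where does the step end? The closed ring lies at a reaction energy of -35.7 kcal/mol at B3LYP-D3(BJ)/def2-TZVP//B3LYP-D3(BJ)/def2-SVP in the gas phase, in electronic energy with zero-point energy, between the separate, relaxed molecules of the two sides. For steps of this kind the more reliable ωB97M-V/def2-TZVP puts the reaction energy about 12 kcal/mol lower than B3LYP-D3(BJ)/def2-TZVP does, which would make it about -48 kcal/mol with zero-point energy for this step.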